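Start with the groups on the reacting atoms in the reaction in front of you, `C[C:4]1([C:2](=O)[C:5]#N)C[CH2:6]1>>C[C:4]1([C:5]#N)C[CH2:6][C:2]1=O`. The left side shows a three-membered ring. C4 in that ring carries a methyl group and also C2, a carbonyl carbon. C6 is a methylene carbon of the same ring. C2 holds the cyano group through its carbon, C5. On the right of the arrow you find a four-membered ring with a ketone group in it. The methyl group and the cyano group now share C4.

What must change? C4-C5 and C6-C2 form, while C4-C6 and C2-C5 break. You can read it as an exchange: C5 leaves C2 for C4, and C6 leaves C4 for C2.

What should happen on the way? From the structures alone the forecaster reasoned that C4 would develop cationic character as C4-C6 stretched. It argued that the methyl group and the ring could support that charge. The forecaster thought the cyano group would be a fair migrating group toward such a center. It pictured a bridged cyano group whose bond to C2 would be largely gone and whose bond to C4 would still be forming. The forecaster concluded that C2-C5 would change before C4-C5. It expected a path in two stages, with the ring reorganization in front and the cyano relocation lagging behind it. The forecaster expected a moderately exothermic step, and that balance should put the transition state roughly midway. The forecaster reasoned that bridging groups and charge separation would make this neutral reorganization of four bonds expensive.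

Now you can open the calculation. The level is B3LYP-D3(BJ)/def2-SVP in the gas phase and the energies are given in electronic energy, unless something else is named; a barrier is counted from the minimum at the reactant end of the path. By bond order is meant the Wiberg bond order in the IAO basis, by charge the IAO charge.

Watch C4-C6 and C6-C2, the two bonds at C6: in the calculation, at 24% of the stretch of the path in which the bonds change the electronic energy at B3LYP-D3(BJ)/def2-SVP in the gas phase is 57.9 kcal/mol above the minimum at the reactant end of the path, with C4-C5 at 2.39 Å (bond order 0.03), C6-C2 at 1.97 Å (0.32), C4-C6 at 1.91 Å (0.54), C2-C5 at 1.49 Å (0.95).

Where does the transition state lie? The transition state comes at 61% of the stretch of the path in which the bonds change. The blind forecast that the transition state would be central holds: judged by how far the bond changes have come at the transition state, 51% on average (under 40% early, over 60% late), the transition state is central; the per cent of the stretch says where it lies on the way, which is another measure.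

How high does it stand? The calculation gives a 74.6 kcal/mol barrier in electronic energy above the minimum at the reactant end of the path at ωB97M-V/def2-TZVP//B3LYP-D3(BJ)/def2-SVP in the gas phase. Beside that value stands a 74.2 kcal/mol barrier in electronic energy above the minimum at the reactant end of the path at B3LYP-D3(BJ)/def2-SVP in the gas phase. The blind forecast of 42.0 kcal/mol for the barrier in electronic energy above the minimum at the reactant end of the path at B3LYP-D3(BJ)/def2-SVP in the gas phase came out 32.2 kcal/mol too low.

Now look at C4-C5 and C2-C5, the two bonds at C5: on the computed path, at 99% of the stretch of the path in which the bonds change the electronic energy at B3LYP-D3(BJ)/def2-SVP in the gas phase is 20.8 kcal/mol above the minimum at the reactant end of the path, with C4-C5 at 1.61 Å (bond order 0.93), C6-C2 at 1.56 Å (0.94), C4-C6 at 2.18 Å (0.01), C2-C5 at 2.06 Å (0.10). The point at 99% of that stretch is not the path's end: its energy stands 26.6 kcal/mol above the minimum at the product end of the path. The step has a -5.8 kcal/mol reaction energy in electronic energy between the minima at the two ends of the path at B3LYP-D3(BJ)/def2-SVP in the gas phase.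

Do the four bonds change together or one after the other? Along the path C4-C6 changes before C4-C5, and along the path C2-C5 lags behind C6-C2. As for the pair at C5, the blind forecast that C2-C5 would change before C4-C5 along the path stays open: the calculation does not settle it. The forecast that the path would run in two stages does not hold: along the path the bonds change in one stage.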